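Which bonds have to be made and broken, and between which labelled atoms, in `CO[C:6]([N-:9][N+:5]#[C:8]C)=[O:1]>>CO[c:6]1[n:9][n:5][c:8](C)[o:1]1`? As drawn, from left to right, this step is a ring closure of an N-acyl nitrile imine to a 1,3,4-oxadiazole. The ring closes through the carbonyl oxygen of the alkoxycarbonyl group on nitrogen, not through that group's alkoxy oxygen. C8-O1 is the one bond to be made, and no bond is drawn as broken. The reactant `C[C:8]#[N+:5][N-:9][C:6](=[O:1])OC` is an open chain: C6 carries a methoxy group, is double-bonded to O1 and is singly bonded to N9, which bears a formal negative charge. N9 is bonded to N5, which bears a formal positive charge and a triple bond to C8, and C8 carries a methyl group. In the product `CO[c:6]1[n:9][n:5][c:8](C)[o:1]1`, a neutral five-membered ring of O1, C6, N9, N5 and C8, C6-O1 drops to a single bond, N9-C6 rises to a double bond and C8-N5 drops to a double bond. The methoxy group on C6 and the methyl group on C8 stand on the two ring carbons flanking O1. Every barrier is taken from the reactant at its lowest located minimum; every structure stays as optimised in the gas phase; a solvent model changes the energy alone; barriers are told in electronic energy, at B3LYP-D3(BJ)/def2-SVP. In the gas phase this step's barrier is 11.8 kcal/mol; in a conductor-like polarizable continuum model of toluene it is 12.7 kcal/mol, and the shift is +0.9 kcal/mol. In the class as counted, 134 steps, a median shift of +0.8 kcal/mol is found, and a span of +0.3 kcal/mol to +1.0 kcal/mol for eight of ten; this step belongs to those counted and lies within that span. As for a further step of this class, add 0.8 kcal/mol to the value in the gas phase, and the result estimates that step's barrier in the conductor-like model of toluene; the margin on that is 0.5 kcal/mol, the span's greatest distance from the median; what the margin covers is the shift's spread among the counted steps, not a model's error; more than half of the median shift is margin here (0.5 kcal/mol of 0.8 kcal/mol): the direction carries to a further step, the size much less so. Worked through for this step, 11.8 kcal/mol plus 0.8 kcal/mol equals 12.6 kcal/mol; the barrier computed in the conductor-like model of toluene is 12.7 kcal/mol; the gap, 0.1 kcal/mol, lies inside the margin; with nothing added the gap would be 0.9 kcal/mol.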